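A: Begin with what the forecaster could see. It had the drawn reactant `C[N:9]([CH3:5])[N:6](O)[N:8]=O`, the two drawn products `C=NC` and `[O-]/[NH+]=N\O`, the list of bonds that change, the method and the medium. It saw no energy, no geometry and no frequency.

B: And what do the drawings alone say?

A: A hydrogen, H5, leaves the methyl carbon C5 and ends on the nitroso nitrogen N8. The link between N9 and N6 is cut, and the molecule falls into two fragments. In labels: C5-H5 breaks, N8-H5 forms, N6-N9 breaks.

B: How did the forecaster get from there to a barrier?

A: The forecaster reasoned that H5, C5, N9, N6 and N8 would close a small cycle at the saddle point. It expected poor overlap at the migrating hydrogen in such a cycle, and it expected that to push the barrier up. The forecaster judged the driving forces weak, and it thought the methyl hydrogen would be reluctant to leave.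

B: And the look of the transition state?

A: The forecaster assumed that the step would cost energy overall. It concluded that the saddle point should therefore lie late. The bond from carbon to hydrogen was expected to be clearly stretched, and the new bond to nitrogen was expected to be close to its final length.

B: Then the geometry. Where does H5 start, and where is it at the saddle point?

A: The optimised structures have C5-H5 at 1.10 Å at the reactant end of the path and C5-H5 at 1.23 Å at the transition state. On that distance, the forecast of 1.38 Å for C5-H5 was 0.15 Å too long, which counts as a hit.

B: The receiving side?

A: There the saddle point shows N8-H5 at 1.56 Å, against N8-H5 at 1.06 Å at the product end of the path. The blind forecast of 1.28 Å for N8-H5 at the transition state was 0.28 Å too short.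

B: What of the bond between the two nitrogens?

A: The calculation finds N6-N9 at 1.36 Å at the reactant end of the path and N6-N9 at 2.11 Å at the transition state.

B: Lengths are one gauge. How far have the bonds changed in bond order?

A: A convention comes in here: bond orders are Wiberg bond orders in the IAO basis and charges are IAO charges, at B3LYP-D3(BJ)/def2-SVP. By that gauge N6-N9 has covered 72% of the way to its product bond order at the transition state, while C5-H5 has covered 37% of the way to its product bond order. For the new bond, N8-H5 has covered 35% of the way to its product bond order.

B: And over all three?

A: The three forming and breaking bonds have made 48% of their change in bond order on average. As to the position of the saddle point, the blind forecast that the transition state would be late does not hold: this is a central transition state.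

B: Which motion carries the system over the top?

A: The saddle point has a single imaginary frequency of 664i cm-1. In that mode N8-H5 makes up 64% of the stretching of the three forming and breaking bonds in the imaginary mode, and N6-N9 makes up 4% of the stretching of the three forming and breaking bonds in the imaginary mode.

B: Now the energies. Under which convention?

A: For what comes next, energies are given in electronic energy at M06-2X/def2-TZVP//B3LYP-D3(BJ)/def2-SVP in the gas phase, unless something else is named, and a barrier is counted from the minimum at the reactant end of the path. Between the two ends the path has a reaction energy in electronic energy between the minima at the two ends of the path at M06-2X/def2-TZVP//B3LYP-D3(BJ)/def2-SVP in the gas phase that comes to -11.5 kcal/mol.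

B: How high is the climb?

A: The saddle point stands at a barrier of 57.9 kcal/mol in electronic energy above the minimum at the reactant end of the path at M06-2X/def2-TZVP//B3LYP-D3(BJ)/def2-SVP in the gas phase. Set against this height, the blind forecast of 40.0 kcal/mol for the barrier in electronic energy above the minimum at the reactant end of the path at M06-2X/def2-TZVP//B3LYP-D3(BJ)/def2-SVP in the gas phase was 17.9 kcal/mol too low.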